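The substrate, `c1([nH]c2c(s1)[C@H](c1ccc(cc1)OC)[C@@H](CS2)[CH:2]=[O:11])=O`, carries an aldehyde group: C2 is double-bonded to O11 and attached to a ring carbon. That ring carbon has two ring neighbours, a methylene group bonded to sulfur and the carbon that bears the methoxyphenyl group. The pyranone proline enamine, `[OH:6][C:10]([C@H]1[N:4]([C:5]2CCOC[CH:1]=2)CCC1)=O`, has a double bond between C5 and C1, both of them ring atoms. C5 also carries N4, the nitrogen of the proline ring. The ring carbon next to N4 bears the carboxylic acid group, with C10 as its carbon and H6 bonded to O6.

The product is `s1c([nH]c2SC[C@@H]([C@@H:2]([OH:11])[C@@H:1]3COCC/[C:5]3=[N+:4]3/CCC[C@H]3[C:10]([O-:6])=O)[C@H](c21)c1ccc(cc1)OC)=O`. Comparing the two sides, C2-C1 is a new bond, O11-H6 forms and H6-O6 breaks. C5-C1 becomes single, N4-C5 rises to a double bond, and C2-O11 drops to a single bond. In the product N4 has a formal positive charge and O6 a formal negative charge.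

The drawing shows an addition of a proline enamine to an aldehyde.

How close are C2 and C1 in the transition state? The computed structure shows C2-C1 measuring 1.94 Å at the saddle point.

And where does H6 stand between its two oxygen atoms? H6-O6 at the transition state, 1.05 Å, is shorter than O11-H6, 1.46 Å. For comparison, the reactant has H6-O6 of length 0.98 Å at the reactant end, and the product has O11-H6 measuring 0.99 Å at the product end of the path.

How far have the bonds changed at the saddle point? For what comes next, GFN2-xTB gave the Wiberg bond orders. At the aldehyde carbon, the computation finds a C2-C1 bond order of 0.48 at the saddle point and a C2-O11 bond order of 1.40. On the enamine side, the same structure has a C5-C1 bond order of 1.29 and an N4-C5 bond order of 1.41. Around H6 there is an O11-H6 bond order of 0.18 and an H6-O6 bond order of 0.65, and the carboxylic acid group shows an O6-C10 bond order of 1.24.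

How high does the barrier lie, and where does the product lie? Here, the scale is gas-phase free energy (low modes after Grimme, 298 K, 1 atm), from the isolated molecules, unless noted. Both geometries and energies were obtained with the neural network potential OrbMol v2. The climb comes out as a 19.4 kcal/mol barrier. For the whole step, the computed value is an 8.8 kcal/mol reaction energy, between the separated, relaxed molecules of both sides. One initial conformer lies behind the barrier. The potential imitates ωB97M-V/def2-TZVPD. To agree with DFT on steps of this kind, the energy of the saddle point was lowered by three tenths of a kcal/mol.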